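Notes to self, groups at the reacting atoms straight off the drawing: `C[N-:8][N+:4]#[C:5]C(F)(F)F.C[Se][CH:7]=[CH2:9]>>C[Se][C@@H:7]1[C:5](C(F)(F)F)=[N:4][N:8](C)[CH2:9]1`. As drawn, from left to right, this step is a 1,3-dipolar cycloaddition of a nitrile imine to an alkene. In the nitrile imine, N8 carries a methyl group and the formal minus charge, N4 carries the formal plus charge, and C5, joined to N4 by a triple bond, carries a trifluoromethyl group. The other molecule is methyl vinyl selenide: C7 is the vinyl carbon with the methylselanyl group on it, bound through selenium, and C9 is the bare methylene end of the C7-C9 double bond. The product side is one neutral molecule, built around a five-membered ring of C5, N4, N8, C9 and C7. Two bonds form. C5-C7 joins the carbon with the trifluoromethyl group to the carbon with selenium on it, and N8-C9 joins the methylated nitrogen to the methylene end. C7-C9 drops to a single bond. C5-N4 is drawn triple on the left and double on the right, and it is the ring's one double bond. No bond disappears from the drawing outright, while both formal charges do. C7 is a new stereocentre in the product, drawn as one enantiomer. A reaction energy here is the product side's energy less the reactant side's, taken between the separate, relaxed molecules of the two sides; energies, geometries and harmonic frequencies alike come from B3LYP-D3(BJ)/def2-SVP, gas phase; throughout this class two molecules become one. This step's reaction energy: -72.1 kcal/mol in electronic energy, -67.2 kcal/mol with zero-point energy; the correction is +4.9 kcal/mol. Zero-point energy is what vibrations hold even at absolute zero; where two molecules join, part of their translation and rotation turns into new vibrations, which add to the product side's zero-point energy. Over all 22,029 computed steps in which two molecules become one, whatever their class, none larger than 28 non-hydrogen atoms, the median correction is +4.5 kcal/mol, four in five from +3.4 kcal/mol to +5.6 kcal/mol; for a similar step of a class not counted here: add 4.5 kcal/mol to its electronic reaction energy; margin 1.1 kcal/mol. That margin comes from the classes counted, most of them cycloadditions, and holds less often outside them. In this one class 324 steps are counted: median correction +5.7 kcal/mol, four fifths of them between +4.5 kcal/mol and +6.3 kcal/mol; this step lies inside that range. To estimate the reaction energy with zero-point energy of a further step of this class, add 5.7 kcal/mol to its electronic reaction energy and allow 1.2 kcal/mol (how far that range reaches from its median); the two margins come from how far the corrections scatter; the error of the level itself is in neither. Worked on this step, the rule by the count of molecules gives -67.6 kcal/mol; computed: -67.2 kcal/mol; 0.4 kcal/mol apart, inside the count's margin of 1.1 kcal/mol. With the class's median instead, -72.1 kcal/mol plus 5.7 kcal/mol makes -66.4 kcal/mol, 0.8 kcal/mol away from the computed -67.2 kcal/mol, inside the class's margin of 1.2 kcal/mol; on this step the rule by the count of molecules is the closer of the two.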